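What does it cost to let one water molecule do this job? The reaction as drawn: `C(#N)c1[c:4]([nH:2]c(nc1C1CCCCC1)SCc1ccccc1)=[O:5].[OH2:3]>>c1(c([c:4]([n:2]c(SCc2ccccc2)n1)[OH:5])C#N)C1CCCCC1.[OH2:3]`

The drawing shows a proton shift from a nitrogen to the oxygen of the carbonyl group beside it, with water carrying the proton.

Read the drawing as you would any scheme. In the substrate, H2 sits on the ring nitrogen N2, and C4 beside it carries O5 as a carbonyl. In the products, N2 has lost that hydrogen, O5 carries the former H3 from the water, and O3 holds the former H2. So O5-H3 and H2-O3 form, while N2-H2 and H3-O3 break. The ring carbon on the other side of N2 carries the benzylthio group, the carbon beside C4 carries the cyano group, and the next carbon along carries the cyclohexyl group.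

O3 has to give up one hydrogen and take on another. How stretched are the bonds to each hydrogen at the saddle point? Which new bond is the shorter there? How much of each bond is present?

Take the bonds that break: the substrate and the water have N2-H2 measuring 1.02 Å at the path's reactant end and H3-O3 at 0.98 Å at the path's reactant end. The saddle point shows O5-H3 measuring 1.27 Å and H2-O3 at 1.20 Å and N2-H2 at 1.30 Å and H3-O3 at 1.17 Å. Of the new bonds, H2-O3 at the saddle, 1.20 Å, is shorter than O5-H3, 1.27 Å. The products have O5-H3 at 0.99 Å at the product end of the path and H2-O3 at 0.97 Å at the path's end.

Now the bonding itself: the bond orders are Wiberg's, from GFN2-xTB. C4-O5 is a double bond in the substrate and drops to a single bond in the product. The carbonyl bond shows a C4-O5 bond order of 1.41 in the transition state. The new bonds show an O5-H3 bond order of 0.35 and an H2-O3 bond order of 0.48. The bonds that break show an N2-H2 bond order of 0.39 and an H3-O3 bond order of 0.49.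

Now for the price of the job. A neural network potential named OrbMol v2 yielded the energies and coordinates. The potential approximates ωB97M-V with def2-TZVPD. A small network taught on related steps at the potential's target DFT level corrected the electronic energies. Here, the zero is the complex of the two partners, with gas-phase electronic energy. The step needs a 14.8 kcal/mol barrier. Beside it stands a 0.4 kcal/mol reaction energy between the minima at either end, where the products remain together as one complex. The barrier starts from a single conformer and arrangement of the partners, and a lower one may exist. Zero-point energy is missing from the electronic energies, while a hydrogen moves in this step.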